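How high is the barrier for `C/[N+:4]([CH2-:5])=[CH:1]/[C:6](C)=O.c1coc(C[C:2]#[CH:9])n1>>C[N:4]1[CH2:5][CH:9]=[C:2](Cc2ncco2)[C@@H:1]1[C:6](C)=O`, and what does the transition state look like?

The first thing the forecaster thought on seeing the structures was that the acetyl group on C1 would pull electron density out of the dipole and lower its reactivity. Let us put a name to the step and to its two molecules, and then return to that line of thought.

The step drawn here, read from left to right, is a 1,3-dipolar cycloaddition of an azomethine ylide to an alkyne.

Partner A is `[CH2-:5]/[N+:4](C)=[CH:1]\[C:6](C)=O`, which bears C1, N4, C5 and C6, and partner B is `[CH:9]#[C:2]Cc1ncco1`, which bears C2 and C9.

Read the drawing with me, atom by atom. C5 is a methylene end bonded to N4, and C1 bears the acetyl group through C6. On the other molecule, C9 is the terminal carbon of the triple bond, and C2 bears the methylene that links it to the oxazole ring. Two bonds form, C1-C2 and C5-C9, while C1-N4 drops from a double to a single bond, and C2-C9 is drawn as a double bond on the product side. The product holds a five-membered ring with one nitrogen atom.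

Now back to the forecaster. The forecaster judged that the methylene would neither activate nor strongly deactivate the triple bond. The forecaster expected mediocre orbital matching with neither partner strongly polarized toward the other. Bringing two molecules together should add an entropic cost to the free energy, and the forecaster inferred a figure for the barrier from both points. The forecaster reasoned that C5 would be the more nucleophilic end of the dipole, and that C9 would be the more open alkyne carbon. C5-C9 should then be the shorter of the two forming bonds. C1-C2 should be the longer one, with the acetyl group on C1 and the substituent on C2. The forecaster concluded that the triple bond would be largely intact and that the transition state would sit on the early side of the path.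

Keep those points in mind; we will take them up one at a time, now with the calculation in hand. One convention comes first: unless the sentence names something else, read every energy as free energy (low modes after Grimme, 1 atm) at ωB97M-V/def2-TZVP on geometries from B3LYP-D3(BJ)/def2-SVP in the gas phase and every barrier as measured from the separated molecules.

The path itself is simple to describe: the path runs in one stage, and the saddle point has a single imaginary frequency of 366i cm-1. You asked about the height of the climb, and that is where we start. The calculation arrives at an 18.6 kcal/mol barrier above the separated molecules, in free energy (low modes after Grimme, 1 atm) at ωB97M-V/def2-TZVP//B3LYP-D3(BJ)/def2-SVP in the gas phase. The blind forecast of 22.0 kcal/mol for the barrier in free energy (low modes after Grimme, 1 atm) above the separated molecules at ωB97M-V/def2-TZVP//B3LYP-D3(BJ)/def2-SVP in the gas phase was 3.4 kcal/mol too high.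

Let us look next at what goes into the top of that climb. Bending each molecule into its shape at the saddle point has its price, and the electronic distortion energy of partner A at B3LYP-D3(BJ)/def2-SVP in the gas phase, 8.9 kcal/mol, and that of partner B, 9.0 kcal/mol, are about the same. Against this stands an electronic interaction energy of -19.3 kcal/mol between the two distorted partners at the transition state at B3LYP-D3(BJ)/def2-SVP in the gas phase. Among the frontier orbitals of the separate molecules, the gap from the HOMO of partner A to the LUMO of partner B at B3LYP-D3(BJ)/def2-SVP, 4.9 eV, is smaller than the gap from the HOMO of partner B to the LUMO of partner A at B3LYP-D3(BJ)/def2-SVP, 5.6 eV. A second convention is needed before we follow the electrons: bond orders are Wiberg bond orders in the IAO basis and charges are IAO charges, at B3LYP-D3(BJ)/def2-SVP. Electrons are on the move at the saddle point too: partner A has given up 0.08 e of charge at the transition state, and partner B has taken up 0.08 e of charge at the transition state. At the far end of the path lies the product, with a reaction energy that comes to -55.1 kcal/mol between the separate, relaxed molecules of the two sides, in free energy (low modes after Grimme, 1 atm) at ωB97M-V/def2-TZVP//B3LYP-D3(BJ)/def2-SVP in the gas phase.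

Now for the geometry you asked about. The optimised saddle point has C5-C9 measuring 2.25 Å at the transition state. The forecast of 2.22 Å for C5-C9 was 0.03 Å too short, which counts as a hit.

The second forming bond appears in the same structure as C1-C2 measuring 2.56 Å. The forecast of 2.48 Å for C1-C2 was 0.08 Å too short, which counts as a hit.

For comparison, the finished ring has C5-C9 measuring 1.50 Å at the product end of the path and C1-C2 measuring 1.52 Å.

Lengths are one measure, and electrons give us another. At the saddle point, the bond order of C1-C2 at the transition state, 0.19, is smaller than that of C5-C9, 0.30. Elsewhere in the same structure we find C2-C9 with a bond order of 2.58 at the transition state, C5-N4 with a bond order of 1.38 and C1-C6 with a bond order of 1.16. The motion over the top can be read as well: of the stretching of the two forming bonds in the imaginary mode, C5-C9 makes up 70%. Measured along the path, C5-C9 stands at 28% of its change in bond order at the transition state, and C1-C2 stands at 18% of its change in bond order. On average the two forming bonds stand at 23% of their change in bond order. The blind forecast that the transition state would be early holds: the saddle point is early.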